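Two bonds have to be made in `CS(=O)(=O)/[CH:2]=[CH:9]/[CH:6]=[CH2:8].Clc1ccccc1[CH:4]=[O:1]>>CS(=O)(=O)[C@H:2]1[CH:9]=[CH:6][CH2:8][C@H:4](c2ccccc2Cl)[O:1]1`, and they are C8-C4 and C2-O1. What else must change? C4-O1 drops to a single bond, and so do C9-C2 and C8-C6, while C6-C9 rises to a double bond. C2 carries the methylsulfonyl group and C4 the chlorophenyl ring. The product is a six-membered ring in which C2 and C4 are both joined to O1. As drawn, from left to right, this step is a hetero-Diels-Alder reaction of a diene with a heterodienophile.

What has to be known about the saddle point itself? At that structure the reacting atoms form a ring of six atoms, and its shape is exo. It was optimised at B3LYP-D3(BJ)/def2-SVP, as were the minima on both sides, and every other level here is a single point on those geometries. How high does the saddle point stand, and how much does that figure depend on the level named beside it? An energy needs its terms stated: unless the sentence names something else, read every energy as electronic energy at B3LYP-D3(BJ)/def2-SVP in the gas phase and every barrier as measured from the separated molecules.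

Begin at the geometry's own level, where the calculation finds a barrier that comes to 19.2 kcal/mol above the separated molecules, in electronic energy at B3LYP-D3(BJ)/def2-SVP in the gas phase. What does a single point with another basis set give on these structures? It returns a barrier that comes to 24.5 kcal/mol above the separated molecules, in electronic energy at B3LYP-D3(BJ)/def2-TZVP//B3LYP-D3(BJ)/def2-SVP in the gas phase. And with another functional on that same basis set? This second single point yields a barrier that comes to 25.8 kcal/mol above the separated molecules, in electronic energy at M06-2X/def2-TZVP//B3LYP-D3(BJ)/def2-SVP in the gas phase. The third single point goes back to the geometry's own basis set with a third functional, and it brings a barrier that comes to 23.3 kcal/mol above the separated molecules, in electronic energy at ωB97X-D/def2-SVP//B3LYP-D3(BJ)/def2-SVP in the gas phase.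

The product end deserves the same questions. How does `CS(=O)(=O)[C@H]1C=CC[C@H](c2ccccc2Cl)O1` stand against the two reactants? The geometry's own level assigns the step a -31.0 kcal/mol reaction energy between the separate, relaxed molecules of the two sides, in electronic energy at B3LYP-D3(BJ)/def2-SVP in the gas phase. The first single point assigns it a -20.9 kcal/mol reaction energy between the separate, relaxed molecules of the two sides, in electronic energy at B3LYP-D3(BJ)/def2-TZVP//B3LYP-D3(BJ)/def2-SVP in the gas phase. The second brings a -28.3 kcal/mol reaction energy between the separate, relaxed molecules of the two sides, in electronic energy at M06-2X/def2-TZVP//B3LYP-D3(BJ)/def2-SVP in the gas phase. The third brings a -35.5 kcal/mol reaction energy between the separate, relaxed molecules of the two sides, in electronic energy at ωB97X-D/def2-SVP//B3LYP-D3(BJ)/def2-SVP in the gas phase.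

How large is each step away from the geometry's own level? Begin with the level whose name differs in its second part alone: from B3LYP-D3(BJ)/def2-SVP to B3LYP-D3(BJ)/def2-TZVP//B3LYP-D3(BJ)/def2-SVP the barrier, counted from the separated molecules, rises by 5.3 kcal/mol; both barriers are in electronic energy in the gas phase. Next stands the level that differs in both parts of its name: from B3LYP-D3(BJ)/def2-SVP to M06-2X/def2-TZVP//B3LYP-D3(BJ)/def2-SVP the barrier, counted from the separated molecules, rises by 6.6 kcal/mol; both barriers are in electronic energy in the gas phase. Last comes the level that differs in the first part of its name alone: from B3LYP-D3(BJ)/def2-SVP to ωB97X-D/def2-SVP//B3LYP-D3(BJ)/def2-SVP the barrier, counted from the separated molecules, rises by 4.1 kcal/mol; both barriers are in electronic energy in the gas phase.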